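Let us begin with what stays the same. Both reactants are built on one five-membered carbon ring with two double bonds, and one ring carbon holds a methyl group and the ester group. Here is the reaction, drawn for the cyclopropyl case: `CO[C:9](=O)[C@@:2]1(C)[CH:3]=[CH:8][C:5](C2CC2)=[CH:6]1>>CO[C:9](=O)[C@H:6]1[C:2](C)=[CH:3][CH:8]=[C:5]1C1CC1`. Read it with me. The ester carbon C9 sits on C2 in the reactant and on C6 in the product, so C9-C6 forms and C9-C2 breaks in the same step. In the ring, C2-C3 and C5-C8 rise to double bonds, while C6-C5 and C8-C3 drop to single bonds. All of this is common to both reactions.

So what is changed? One group, the one on C5. In the partner reaction the reactant is `CO[C:9](=O)[C@@:2]1(C)[CH:3]=[CH:8][C:5](c2cc(F)cc(F)c2)=[CH:6]1`, with 3,5-difluorophenyl where the other has cyclopropyl. Where does that group sit relative to the reacting atoms? C5 is bonded to C6, the atom that receives the ester carbon, so you find the group next to an atom that gains a bond.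

That leaves you with some open questions. What happens to the barrier? What happens to the two bonds at the saddle point? Where does the step end?

Take the barrier. The level is ωB97M-V/def2-TZVP//B3LYP-D3(BJ)/def2-SVP in the gas phase and the energies are given in electronic energy, unless something else is named; a barrier is counted from the reactant at its lowest located minimum. Going across the pair, from the 3,5-difluorophenyl member to the cyclopropyl member the barrier in electronic energy above the reactant at its lowest located minimum at ωB97M-V/def2-TZVP//B3LYP-D3(BJ)/def2-SVP in the gas phase goes up by 1.4 kcal/mol, from 29.4 kcal/mol to 30.8 kcal/mol.

Now compare the two saddle points for yourself. By bond order is meant the Wiberg bond order in the IAO basis, by charge the IAO charge, at B3LYP-D3(BJ)/def2-SVP. The varied group stands beside C6. The bond to ask about now is the new one, C9-C6. How long is it? C9-C6 at the transition state of the 3,5-difluorophenyl member, 1.88 Å, is longer than that bond at the transition state of the cyclopropyl member, 1.83 Å.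

And the breaking bond, C9-C2? Set it beside C9-C6 within each member. C9-C6 at the transition state of the 3,5-difluorophenyl member, 1.88 Å, and C9-C2, 1.88 Å, are about the same. For the other member, C9-C6 at the transition state of the cyclopropyl member, 1.83 Å, and C9-C2, 1.85 Å, are about the same. Which bond has come further there? C9-C2 and C9-C6 are about equally far along at the transition state of the cyclopropyl member. Where on the path does the saddle point lie? The transition state is central in both members.

What about the three reacting carbons? The two members are about the same in the charge on C9, the charge on C2 and the charge on C6, all at the transition state.

Where does the step end? The reaction energy in electronic energy between the separate, relaxed molecules of the two sides at ωB97M-V/def2-TZVP//B3LYP-D3(BJ)/def2-SVP in the gas phase for the 3,5-difluorophenyl member, -4.4 kcal/mol, and that for the cyclopropyl member, -3.8 kcal/mol, are about the same.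

One more look at the barriers, and you can judge them beside the pair you met above: the barrier in electronic energy above the reactant at its lowest located minimum at B3LYP-D3(BJ)/def2-SVP in the gas phase for the 3,5-difluorophenyl member, 26.5 kcal/mol, and that for the cyclopropyl member, 27.4 kcal/mol, are about the same.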